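Question: how high is the barrier of this step at the level that located its geometries, and what do five further levels give on those geometries?

In the reactant `O=[C:5]1[C@@H:9]2C[C@@H](C3CC3)[C@@H:7]([CH:4]=[CH:2]2)[O:3]1`, the carbonyl carbon C5 is bonded to C9 and to O3, and O3 is bonded to C7, so a bridge of two atoms spans a six-membered carbocycle. C9 and C7 each carry one end of that bridge, and each also stands next to one carbon of the ring's double bond, C2 and C4. A methylene group is the other neighbour of C9, and the other neighbour of C7 is the ring carbon that bears the cyclopropyl group. The step as drawn is `O=[C:5]1[C@@H:9]2C[C@@H](C3CC3)[C@@H:7]([CH:4]=[CH:2]2)[O:3]1>>O=[C:5]=[O:3].C1CC1[C@@H]1C[CH:9]=[CH:2][CH:4]=[CH:7]1`. C9-C5 and C7-O3 break. C9-C2 and C4-C7 each rise to a double bond, C2-C4 drops to a single bond, and O3-C5 rises to a double bond.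

As drawn, from left to right, this step is a retro-Diels-Alder loss of carbon dioxide from the bicyclic adduct of a 2-pyrone and an alkene.

The saddle point and the minima on both sides were optimised at B3LYP-D3(BJ)/def2-SVP in the gas phase, and every other level here is a single point on those geometries. Two questions are open. How high does the saddle point stand above the reactant, and what is the energy of the whole step? How far from these values does each further level stand?

Unless something else is named, an energy here is an electronic energy at B3LYP-D3(BJ)/def2-SVP in the gas phase, and a barrier is counted from the reactant at its lowest located minimum. For the barrier, the calculation gives a 31.7 kcal/mol barrier at B3LYP-D3(BJ)/def2-SVP in the gas phase, in electronic energy, above the reactant at its lowest located minimum. The whole step comes to a -2.5 kcal/mol reaction energy at B3LYP-D3(BJ)/def2-SVP in the gas phase, in electronic energy, between the separate, relaxed molecules of the two sides.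

The first single point keeps the basis set of the geometry's level and takes another functional. What does it give? The saddle point stands at a 37.1 kcal/mol barrier at PBE0-D3(BJ)/def2-SVP//B3LYP-D3(BJ)/def2-SVP in the gas phase, in electronic energy, above the reactant at its lowest located minimum. Set against the reference, with B3LYP-D3(BJ)/def2-SVP as the reference, PBE0-D3(BJ)/def2-SVP//B3LYP-D3(BJ)/def2-SVP gives a barrier, counted from the reactant at its lowest located minimum, that is 5.4 kcal/mol higher, in electronic energy in the gas phase. The whole step here is a 4.7 kcal/mol reaction energy at PBE0-D3(BJ)/def2-SVP//B3LYP-D3(BJ)/def2-SVP in the gas phase, in electronic energy, between the separate, relaxed molecules of the two sides.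

A third functional comes next, still with that basis set. It yields a 39.0 kcal/mol barrier at ωB97X-D/def2-SVP//B3LYP-D3(BJ)/def2-SVP in the gas phase, in electronic energy, above the reactant at its lowest located minimum. Its shift reads as follows in full: with B3LYP-D3(BJ)/def2-SVP as the reference, ωB97X-D/def2-SVP//B3LYP-D3(BJ)/def2-SVP gives a barrier, counted from the reactant at its lowest located minimum, that is 7.3 kcal/mol higher, in electronic energy in the gas phase. For the whole step it yields a 0.8 kcal/mol reaction energy at ωB97X-D/def2-SVP//B3LYP-D3(BJ)/def2-SVP in the gas phase, in electronic energy, between the separate, relaxed molecules of the two sides.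

What happens when this functional is paired with other basis sets? With the first of them the calculation arrives at a 36.6 kcal/mol barrier at ωB97X-D/def2-TZVP//B3LYP-D3(BJ)/def2-SVP in the gas phase, in electronic energy, above the reactant at its lowest located minimum. Again against the reference, with B3LYP-D3(BJ)/def2-SVP as the reference, ωB97X-D/def2-TZVP//B3LYP-D3(BJ)/def2-SVP gives a barrier, counted from the reactant at its lowest located minimum, that is 4.9 kcal/mol higher, in electronic energy in the gas phase. The step as a whole stands at a -4.7 kcal/mol reaction energy at ωB97X-D/def2-TZVP//B3LYP-D3(BJ)/def2-SVP in the gas phase, in electronic energy, between the separate, relaxed molecules of the two sides.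

The second of them brings a 35.8 kcal/mol barrier at ωB97X-D/6-311+G(d,p)//B3LYP-D3(BJ)/def2-SVP in the gas phase, in electronic energy, above the reactant at its lowest located minimum. In terms of the shift, with B3LYP-D3(BJ)/def2-SVP as the reference, ωB97X-D/6-311+G(d,p)//B3LYP-D3(BJ)/def2-SVP gives a barrier, counted from the reactant at its lowest located minimum, that is 4.1 kcal/mol higher, in electronic energy in the gas phase. The whole step there is a -3.6 kcal/mol reaction energy at ωB97X-D/6-311+G(d,p)//B3LYP-D3(BJ)/def2-SVP in the gas phase, in electronic energy, between the separate, relaxed molecules of the two sides.

One further functional remains, on that same basis set. It places the saddle point at a 38.6 kcal/mol barrier at M06-2X/6-311+G(d,p)//B3LYP-D3(BJ)/def2-SVP in the gas phase, in electronic energy, above the reactant at its lowest located minimum. Its shift completes the series: with B3LYP-D3(BJ)/def2-SVP as the reference, M06-2X/6-311+G(d,p)//B3LYP-D3(BJ)/def2-SVP gives a barrier, counted from the reactant at its lowest located minimum, that is 6.9 kcal/mol higher, in electronic energy in the gas phase. The whole step comes out as a -1.3 kcal/mol reaction energy at M06-2X/6-311+G(d,p)//B3LYP-D3(BJ)/def2-SVP in the gas phase, in electronic energy, between the separate, relaxed molecules of the two sides.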